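What is the barrier of the step `CO[c:4]1o[cH:7][cH:8][cH:6]1.C/[N:9]=[CH:1]/C1CC1>>CO[C@@:4]12O[C@@H:7]([CH:8]=[CH:6]1)[N:9](C)[C@H:1]2C1CC1`, and which numbers can stand for it? C4-C1 and C7-N9 have to form, and no bond breaks. C1-N9 drops to a single bond, C4-C6 and C8-C7 drop to single bonds, and C6-C8 rises to a double bond. In `CO[c:4]1[cH:6][cH:8][cH:7]o1`, C4 is the ring carbon that bears the methoxy group, and C7 is the other carbon bonded to the ring oxygen. In `C/[N:9]=[CH:1]/C1CC1`, C1 bears the cyclopropyl group and N9 the methyl group. In the product the ring oxygen bridges C4 and C7, and a new six-membered ring runs through C4, C6, C8, C7, N9 and C1. The step drawn here, read from left to right, is a hetero-Diels-Alder reaction of a diene with a heterodienophile. The optimised transition state is endo, with the cyclopropyl group as reference, and its reacting atoms form a ring of six.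

How high is the saddle point, how does its height change from one kind of energy to the next, and from which zero is it counted? What follows is electronic energy at ωB97M-V/def2-TZVP on geometries from B3LYP-D3(BJ)/def2-SVP in the gas phase, with each barrier counted from the separated molecules, wherever nothing else is named. On that footing the step has a barrier that comes to 31.6 kcal/mol in electronic energy above the separated molecules at ωB97M-V/def2-TZVP//B3LYP-D3(BJ)/def2-SVP in the gas phase. With the vibrational ground state included, the step has a barrier that comes to 32.6 kcal/mol in electronic energy with zero-point energy above the separated molecules at ωB97M-V/def2-TZVP//B3LYP-D3(BJ)/def2-SVP in the gas phase. Enthalpy gives a barrier that comes to 31.9 kcal/mol in enthalpy above the separated molecules at ωB97M-V/def2-TZVP//B3LYP-D3(BJ)/def2-SVP in the gas phase. The harmonic free energy gives a barrier that comes to 46.2 kcal/mol in free energy (harmonic, 1 atm) above the separated molecules at ωB97M-V/def2-TZVP//B3LYP-D3(BJ)/def2-SVP in the gas phase. Treating the low modes separately gives a barrier that comes to 46.6 kcal/mol in free energy (low modes after Grimme, 1 atm) above the separated molecules at ωB97M-V/def2-TZVP//B3LYP-D3(BJ)/def2-SVP in the gas phase.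

The standard state of a free energy of dissolved molecules is the fixed reference concentration at which every species is taken to be present. For the molar standard state, the harmonic treatment gives a barrier that comes to 44.3 kcal/mol in free energy (harmonic, 1 M) above the separated molecules at ωB97M-V/def2-TZVP//B3LYP-D3(BJ)/def2-SVP in the gas phase. The low-mode treatment gives a barrier that comes to 44.7 kcal/mol in free energy (low modes after Grimme, 1 M) above the separated molecules at ωB97M-V/def2-TZVP//B3LYP-D3(BJ)/def2-SVP in the gas phase.

From which other zero can the count begin? The step also has a barrier that comes to 34.8 kcal/mol in electronic energy above the complex of the two partners at ωB97M-V/def2-TZVP//B3LYP-D3(BJ)/def2-SVP in the gas phase. The free energy gives a barrier that comes to 37.9 kcal/mol in free energy (low modes after Grimme, 1 atm) above the complex of the two partners at ωB97M-V/def2-TZVP//B3LYP-D3(BJ)/def2-SVP in the gas phase. How far apart do the two zeros lie at the smaller basis? Counted from the complex of the two partners the barrier in electronic energy at B3LYP-D3(BJ)/def2-SVP in the gas phase is 5.5 kcal/mol higher than counted from the separated molecules. One caution: in a basis of this size each partner borrows the other's basis functions once the two are close, which lowers the complex and the transition state by a few kcal/mol against the separated molecules (basis-set superposition).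

Where does the step lead? The path has a 6.0 kcal/mol reaction energy in electronic energy between the minima at the two ends of the path at B3LYP-D3(BJ)/def2-SVP in the gas phase. It also has a -0.6 kcal/mol reaction energy in electronic energy between the minima at the two ends of the path at ωB97M-V/def2-TZVP//B3LYP-D3(BJ)/def2-SVP in the gas phase.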